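Start with the groups on the drawing: `C[Si](C)(C)C[C:6]#[C:4][CH2:8][O:1][C:3](C)=[CH2:5]>>C[Si](C)(C)C[C:6]([CH2:5][C:3](C)=[O:1])=[C:4]=[CH2:8]`. C3 carries a methyl group and the oxygen O1, and C5 next to it is a bare methylene end. O1 is joined through the methylene C8 to the alkyne carbon C4. The other alkyne carbon, C6, carries a trimethylsilylmethyl group, with the silicon one carbon away from C6. So the new bond has to join a methylene end to the substituted end of the alkyne. C5-C6 forms and O1-C8 breaks. C3-O1 rises to a double bond, C5-C3 drops to a single bond, C4-C6 drops from a triple to a double bond and C8-C4 rises to a double bond. The reacting atoms form a ring of six atoms at the transition state.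

The step drawn here, read from left to right, is a propargyl Claisen-type [3,3]-sigmatropic rearrangement to an allene.

From the structures one would expect the alkyne to cost some extra barrier. The forecaster reasoned that the methyl group on C3 and the silylmethyl group on C6 should each trim the barrier somewhat. It reasoned that a carbonyl replacing a carbon-carbon double bond should release energy, and that forming the allene would cost some of that gain.

Here the level is ωB97M-V/def2-TZVP//B3LYP-D3(BJ)/def2-SVP in the gas phase, energies are told in electronic energy and a barrier is measured from the reactant at its lowest located minimum, save where something else is named. The climb to the saddle point comes out as a barrier of 32.5 kcal/mol above the reactant at its lowest located minimum, in electronic energy at ωB97M-V/def2-TZVP//B3LYP-D3(BJ)/def2-SVP in the gas phase. The blind forecast of 30.0 kcal/mol for the barrier in electronic energy above the reactant at its lowest located minimum at ωB97M-V/def2-TZVP//B3LYP-D3(BJ)/def2-SVP in the gas phase was 2.5 kcal/mol too low.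

The path itself starts at a minimum of its own, and from there the calculation has a barrier of 28.8 kcal/mol above the minimum at the reactant end of the path, in electronic energy at ωB97M-V/def2-TZVP//B3LYP-D3(BJ)/def2-SVP in the gas phase.

With the same geometries and other methods, the barrier in electronic energy above the reactant at its lowest located minimum in the gas phase, always with the saddle point and the minima on both sides as optimised at B3LYP-D3(BJ)/def2-SVP, comes to 27.8 kcal/mol at B3LYP-D3(BJ)/def2-SVP, 26.8 kcal/mol at B3LYP-D3(BJ)/def2-TZVP, 28.8 kcal/mol at PBE0-D3(BJ)/def2-TZVP, 31.7 kcal/mol at ωB97X-D/6-311+G(d,p) and 32.5 kcal/mol at ωB97M-V/def2-TZVP. Against the level of the geometries, from B3LYP-D3(BJ)/def2-SVP to PBE0-D3(BJ)/def2-TZVP//B3LYP-D3(BJ)/def2-SVP the barrier, counted from the reactant at its lowest located minimum, moves by 1.0 kcal/mol: the two values count as about the same; both barriers are in electronic energy in the gas phase. From B3LYP-D3(BJ)/def2-SVP to ωB97X-D/6-311+G(d,p)//B3LYP-D3(BJ)/def2-SVP the barrier, counted from the reactant at its lowest located minimum, rises by 3.9 kcal/mol; both barriers are in electronic energy in the gas phase.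

Solvent comes last. Going from the gas phase to a conductor-like polarizable continuum model of acetonitrile at B3LYP-D3(BJ)/def2-SVP, in electronic energy, moves the barrier, counted from the reactant at its lowest located minimum, by 0.2 kcal/mol: the two values count as about the same. A second model of the same solvent comes next. Going from the gas phase to the SMD (solvation model based on density) continuum model of acetonitrile at B3LYP-D3(BJ)/def2-SVP, in electronic energy, moves the barrier, counted from the reactant at its lowest located minimum, by 0.2 kcal/mol: the two values count as about the same. Then the other solvent, with its two models. Going from the gas phase to a conductor-like polarizable continuum model of toluene at B3LYP-D3(BJ)/def2-SVP, in electronic energy, moves the barrier, counted from the reactant at its lowest located minimum, by 0.1 kcal/mol: the two values count as about the same. Going from the gas phase to the SMD (solvation model based on density) continuum model of toluene at B3LYP-D3(BJ)/def2-SVP, in electronic energy, moves the barrier, counted from the reactant at its lowest located minimum, by 0.1 kcal/mol: the two values count as about the same.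

That leaves where the step leads. The path shows a reaction energy of -22.3 kcal/mol between the minima at the two ends of the path, in electronic energy at B3LYP-D3(BJ)/def2-SVP in the gas phase. The step has a reaction energy of -21.8 kcal/mol between the minima at the two ends of the path, in electronic energy at ωB97M-V/def2-TZVP//B3LYP-D3(BJ)/def2-SVP in the gas phase. The calculation also finds a reaction energy of -18.9 kcal/mol between the reactant and the product, each at its lowest located minimum, in electronic energy at ωB97M-V/def2-TZVP//B3LYP-D3(BJ)/def2-SVP in the gas phase. The blind forecast of -15.0 kcal/mol for the reaction energy in electronic energy between the reactant and the product, each at its lowest located minimum at ωB97M-V/def2-TZVP//B3LYP-D3(BJ)/def2-SVP in the gas phase was 3.9 kcal/mol too high.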